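What lay before the forecaster, and what did it lack? It had the two drawn structures, the list of bonds that change, and the method to be used. It had no geometry and no energy from any calculation.

What do the structures say? The reactant is `C[C:9](=[CH2:2])[C:3](C)([OH:1])[CH2:5]C` and the product is `C[C:9]([CH3:2])([CH2:5]C)[C:3](C)=[O:1]`. The hydroxyl hydrogen H1 sits on O1 in the reactant and on the methylene carbon C2 in the product. O1-H1 breaks and C2-H1 forms. The ethyl group is attached through C5. C3-C5 breaks and C5-C9 forms. C3-O1 rises to a double bond, and C9-C2 drops to a single bond. The product is one molecule, a ketone.

How did the forecaster reason toward a barrier? The forecaster reasoned that nothing assists the step, since neither an acid nor a base is at hand. It reasoned that handing a hydroxyl hydrogen to a carbon should be costly in itself. The forecaster pictured a cramped arrangement in which the hydrogen transfer would be coupled to the shift of the ethyl group. It thought that the methyl groups on C9 and C3 would help only slightly. From this the forecaster expected a barrier above that of ordinary hydrogen shifts.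

What look did it give the transition state? The forecaster judged the ketone to be the more stable side, and it expected this to pull the geometry toward balance. The hydrogen should therefore sit roughly between O1 and C2, with both of its bonds stretched. The forecaster expected the reorganisation of the carbon-carbon bonds to be about equally advanced.

Where do the atoms stand at the saddle point? The reacting atoms form a ring of six atoms there. The calculation gives C2-H1 at 1.67 Å and C5-C9 at 2.01 Å and O1-H1 at 1.10 Å and C3-C5 at 2.19 Å at the transition state.

How far has each bond changed? A word on definitions: charges are IAO charges and bond orders are Wiberg bond orders in the IAO basis, at B3LYP-D3(BJ)/def2-SVP on the data set's geometries. The calculation gives O1-H1 with a bond order of 0.57 at the transition state and C2-H1 with a bond order of 0.29. For the migrating ethyl group it gives C3-C5 with a bond order of 0.33 and C5-C9 with a bond order of 0.44. In shares of the change, C3-C5 has made 67% of its change in bond order, and C5-C9 has made 45% of its change in bond order. For the hydrogen, O1-H1 has made 34% of its change in bond order, and C2-H1 has made 30% of its change in bond order. The carbon-carbon reorganisation is thus further along than the hydrogen transfer, whereas the forecaster had expected it to be about equally advanced. Over all four: on average the four forming and breaking bonds stand at 44% of their change in bond order.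

Where does the charge sit? The calculation finds C2 with a charge of -0.62 e and H1 with a charge of 0.29 e.

How are the energies counted? Here barriers are counted from the reactant as the data set optimised it on its own; unless something else is named they are given in electronic energy, in the gas phase, at B3LYP-D3/TZVP. The energies are the RGD1 data set's own, at B3LYP-D3/TZVP; the set assigned the saddle point to this reaction with a trained classifier and reports no path followed from it at a DFT level; bond orders and charges are ours, at B3LYP-D3(BJ)/def2-SVP on the data set's geometries.

How high is the climb? The calculation gives a 71.9 kcal/mol barrier in electronic energy at B3LYP-D3/TZVP in the gas phase (above the reactant as the data set optimised it on its own).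

What does the step yield in energy? The calculation gives a reaction energy of -16.3 kcal/mol in electronic energy at B3LYP-D3/TZVP in the gas phase (between the molecules of the two sides, each as the data set optimised it on its own).

And the way back? It meets an 88.2 kcal/mol reverse barrier in electronic energy at B3LYP-D3/TZVP in the gas phase (above the product as the data set optimised it on its own).

What became of the forecast, item by item? On the barrier: the blind forecast of 60.0 kcal/mol for the barrier in electronic energy at B3LYP-D3/TZVP in the gas phase (above the reactant as the data set optimised it on its own) lies 11.9 kcal/mol under the calculated value.

On the bond from oxygen to hydrogen: the blind forecast of 1.30 Å for O1-H1 at the transition state is 0.20 Å longer than the calculated value.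

On the bond from carbon to hydrogen: the forecast of 1.40 Å for C2-H1 is 0.27 Å shorter than the calculated value.

On the position of the transition state: the blind forecast that the transition state would be central holds: this is a central transition state.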